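In `O=CC1(C=O)CC[C:4](=[O+:9][O-:3])[CH2:7]C1>>O=CC1(C=O)CC[C:4]([O:9][OH:3])=[CH:7]C1` one bond has to be made and one has to be broken: H7-O3 forms and H7-C7 breaks. As drawn, from left to right, this step is a 1,4-shift of a hydrogen from the syn alkyl group of a carbonyl oxide to its end oxygen.

The reactant `O=CC1(C=O)CC[C:4](=[O+:9][O-:3])[CH2:7]C1` is a six-membered carbon ring with two formyl groups on a single ring carbon. Both formyl groups are drawn alike on the two sides of the arrow. Across the ring stands C4, the carbon of the carbonyl oxide. C4 is doubly bonded to O9, which is drawn with a formal positive charge, and O9 carries O3, the end oxygen, drawn with a formal negative charge. C7 is a ring neighbour of C4. It carries two hydrogens on the left of the arrow and one on the right, and H7 is the one that moves. Read along the chain from H7, the atoms run C7, C4, O9, O3.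

In the drawing C7-C4 rises to a double bond and C4-O9 drops to a single bond. On the right-hand side of the arrow the former H7 is bonded to O3, and O9 still links O3 to C4. That gives the structure `O=CC1(C=O)CC=C(OO)CC1`.

Energies and positions along the path are matters for the calculation. Unless something else is named, barriers are counted from the minimum at the reactant end of the path and given in electronic energy, in the gas phase, at B3LYP-D3(BJ)/def2-SVP. By bond order is meant the Wiberg bond order in the IAO basis. The path runs in one stage.

Where along the path does the transition state lie? The transition state comes at 42% of the stretch of the path in which the bonds change. Judged by how far the bond changes have come at the transition state, 41% on average (under 40% early, over 60% late), the transition state is central; the per cent of the stretch says where it lies on the way, which is another measure. The atoms to look at there are H7, C7 and O3: 42% of the way along the stretch of the path in which the bonds change, the electronic energy at B3LYP-D3(BJ)/def2-SVP in the gas phase lies 14.4 kcal/mol above the minimum at the reactant end of the path; H7-O3 measures 1.40 Å (bond order 0.35), H7-C7 measures 1.32 Å (0.52).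

How high is the barrier for moving H7 from C7 to O3? The calculation finds a barrier that comes to 14.4 kcal/mol above the minimum at the reactant end of the path, in electronic energy at B3LYP-D3(BJ)/def2-SVP in the gas phase. Beside it stands a barrier that comes to 14.0 kcal/mol above the minimum at the reactant end of the path, in electronic energy at ωB97M-V/def2-TZVP//B3LYP-D3(BJ)/def2-SVP in the gas phase.

What do the distances from H7 to C7 and to O3 come to on the other side of the saddle point? 97% of the way along the stretch of the path in which the bonds change, the electronic energy at B3LYP-D3(BJ)/def2-SVP in the gas phase lies 12.1 kcal/mol below the minimum at the reactant end of the path; H7-O3 measures 0.98 Å (bond order 0.80), H7-C7 measures 2.01 Å (0.05). The path goes on beyond the point at 97% of that stretch: the energy there is still 8.3 kcal/mol above the minimum at the product end of the path. The step has a -20.4 kcal/mol reaction energy between the minima at the two ends of the path, in electronic energy at B3LYP-D3(BJ)/def2-SVP in the gas phase.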